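In `N[C:1](N)=[C:9]1C[C:8]1(N)[NH2:3]>>N[C:1](N)([C:9]1=[C:8](N)C1)[NH2:3]`, the bond C1-N3 has to be made and the bond C8-N3 has to be broken. What is called its class here: steps of two public data sets, computed anew, whose bonds form, break and change in order between the same elements and in the same pattern as this one's. What are you looking at on the left? You see a three-membered carbon ring, made of C9, C8 and an unlabelled methylene carbon. C9 is the ring carbon that holds a double bond to C1, and that double bond lies outside the ring. C1 is the carbon outside the ring, and it bears two amino groups. C8 is the ring carbon joined directly to C9, and it bears two amino groups as well: one is unlabelled, and the other is the amino group of N3. Every atom in this molecule is neutral as drawn, and the same goes for the molecule on the right.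

Where does N3 go? It leaves C8 and attaches to C1, and it takes its two hydrogens along. It is the one nitrogen that changes partner. Which other bonds change? C9-C1 drops to a single bond, and C8-C9 rises to a double bond. What shape do the reacting atoms take on the way? At the saddle point, N3, C8, C9 and C1 form a ring of four atoms.

What is new on the right? The product is a cyclopropene: the double bond now lies inside the three-membered ring, between C8 and C9. C8 bears one amino group, and C9 bears C1, which now holds three amino groups.

Both barriers are electronic energies in the gas phase, counted from the minimum at the reactant end of the path, on geometries from B3LYP-D3(BJ)/def2-SVP. 65.5 kcal/mol at B3LYP/def2-SVP, 64.0 kcal/mol at B3LYP-D3(BJ)/def2-SVP: this step's barrier moves by -1.5 kcal/mol between the two. That move has a median of -0.4 kcal/mol in its class (181 steps computed alike) and runs from -1.1 kcal/mol to +0.1 kcal/mol in eight of ten: this step lies under the lower end of that span. The class's median move, -0.4 kcal/mol, is small: what counts on a next step of this class computed alike is the allowance: the barrier at B3LYP/def2-SVP with the median added came within 0.7 kcal/mol of the barrier at B3LYP-D3(BJ)/def2-SVP in eight of ten or more of these steps. This step's own sum, 65.1 kcal/mol, misses its barrier at B3LYP-D3(BJ)/def2-SVP by 1.1 kcal/mol: more than the allowance; taken as it is, the barrier at B3LYP/def2-SVP misses that at B3LYP-D3(BJ)/def2-SVP by 1.5 kcal/mol; this step is one of the 181 steps counted.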